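Question: for the ring closure `Cl/[CH:4]=[CH:9]/[CH:5]=[CH2:7].COC(=O)[C:8](CO)=[CH2:6]>>COC(=O)[C@@:8]1(CO)[C@@H:4](Cl)[CH:9]=[CH:5][CH2:7][CH2:6]1`, what would one forecast from the structures alone for the barrier, for the lengths of the two forming bonds and for the position of the transition state, and what does the calculation return on each?

The forecaster thought at once of a single transition state in which the four-carbon chain closes a ring across the double bond of the other molecule. It reasoned that the chlorine on C4 should activate its chain only weakly. The forecaster judged the two new bonds to be unequal in their surroundings. It argued that C7 and C6 are both unsubstituted methylene ends and that their approach should be unhindered. It expected the polarisation by the ester group to put the largest orbital coefficient on C6. The other contact would join a carbon bearing chlorine to a carbon that becomes quaternary, and the forecaster thought the electronic match there to be the weaker one. From this it expected C7-C6 to stand near the usual distance of a forming bond while C4-C8 would be much longer. The barrier should, in the forecaster's view, lie above that of an unhindered pair. With one bond developing and the second still distant, the forecaster pictured an early transition state.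

Now the names and the structures. In what follows, partner A is `[CH2:7]=[CH:5]/[CH:9]=[CH:4]/Cl`, which bears C4, C5, C7 and C9, and partner B is `[CH2:6]=[C:8](CO)C(=O)OC`, which bears C6 and C8. As drawn, C7-C6 forms and C4-C8 forms, and the reacting atoms make up a ring of six atoms at the transition state, which is endo with partner A in the s-cis shape.

The geometry comes before anything else. The optimised saddle point has C7-C6 measuring 1.97 Å at the transition state. On this contact of the two methylene ends, the forecast of 2.08 Å for C7-C6 was 0.11 Å too long, which counts as a hit. The contact at the carbon that bears chlorine is found as C4-C8 measuring 2.69 Å. The forecast of 2.70 Å for C4-C8 was 0.01 Å too long, which counts as a hit.

The vibration at the saddle point tells which contact is moving: there is a single imaginary frequency of 506i cm-1, and of the stretching of the two forming bonds in the imaginary mode, C7-C6 makes up 90%.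

How far has the bonding come? A word on definitions: the bond orders are of Wiberg's kind, in the IAO basis and the charges are IAO charges, at B3LYP-D3(BJ)/def2-SVP. In these terms C7-C6 has covered 51% of the way to its product bond order at the transition state, while C4-C8 has covered 20% of the way to its product bond order. Over the pair, the two forming bonds have made 35% of their change in bond order on average. As to where the saddle point lies on the path, the blind forecast that the transition state would be early holds: the transition state is early.

The energy remains. By convention, energies are given in electronic energy at ωB97M-V/def2-TZVP//B3LYP-D3(BJ)/def2-SVP in the gas phase, unless something else is named, and a barrier is counted from the separated molecules. At the level of the geometry itself the climb is split into parts: the 17.1 kcal/mol of electronic energy to distort partner A, the 12.5 kcal/mol of electronic energy to distort partner B and the electronic interaction energy of -22.3 kcal/mol between them add up to the barrier of 7.3 kcal/mol in electronic energy above the separated molecules at B3LYP-D3(BJ)/def2-SVP in the gas phase. The single-point energy on that geometry gives a barrier of 17.4 kcal/mol in electronic energy above the separated molecules at ωB97M-V/def2-TZVP//B3LYP-D3(BJ)/def2-SVP in the gas phase. Against this figure, the blind forecast of 24.0 kcal/mol for the barrier in electronic energy above the separated molecules at ωB97M-V/def2-TZVP//B3LYP-D3(BJ)/def2-SVP in the gas phase was 6.6 kcal/mol too high.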